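Two bonds have to be made in `C/[CH:3]=[N+:5](/C)[O-:6].CC(C)OC[C:2]#[CH:9]>>CC(C)OC[C:2]1=[CH:9][C@@H:3](C)[N:5](C)[O:6]1`: C3-C9 and O6-C2. None has to be broken. C3-N5 drops to a single bond, and C9-C2, drawn triple on the left, is drawn double on the right. C2, C9, C3, N5 and O6 make up a ring of five atoms in the product.

As drawn, from left to right, this step is a 1,3-dipolar cycloaddition of a nitrone to an alkyne.

How high is the saddle point between these two molecules, and can one number describe it? Which choices move that number, and in which direction? The setting, unless another is named: electronic energy, ωB97M-V/def2-TZVP//B3LYP-D3(BJ)/def2-SVP, the gas phase, with a barrier measured from the separated molecules. For this step the calculation finds a barrier of 12.9 kcal/mol at ωB97M-V/def2-TZVP//B3LYP-D3(BJ)/def2-SVP in the gas phase, in electronic energy, above the separated molecules.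

Does the zero-point energy of the vibrations shift that value, and by how much? Zero-point energy is the first term to bring in beside the bare electronic energy. With it the calculation arrives at a barrier of 14.1 kcal/mol at ωB97M-V/def2-TZVP//B3LYP-D3(BJ)/def2-SVP in the gas phase, in electronic energy with zero-point energy, above the separated molecules.

Where does enthalpy stand? The same saddle point has a barrier of 13.5 kcal/mol at ωB97M-V/def2-TZVP//B3LYP-D3(BJ)/def2-SVP in the gas phase, in enthalpy, above the separated molecules.

What happens on the move from enthalpy to free energy, with every vibration treated as harmonic? The saddle point then stands at a barrier of 27.1 kcal/mol at ωB97M-V/def2-TZVP//B3LYP-D3(BJ)/def2-SVP in the gas phase, in free energy (harmonic, 1 atm), above the separated molecules.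

Does it matter how the soft vibrations are handled? The treatment of low modes after Grimme gives each vibration an entropy between that of a harmonic oscillator and that of a free rotor, closer to the rotor the softer the vibration, and it leaves zero-point energy and enthalpy harmonic. That treatment brings a barrier of 27.8 kcal/mol at ωB97M-V/def2-TZVP//B3LYP-D3(BJ)/def2-SVP in the gas phase, in free energy (low modes after Grimme, 1 atm), above the separated molecules.

One choice remains open: what does the free energy take as its standard state? The reference so far has been a pressure, and the alternative is a concentration. Harmonic vibrations then give a barrier of 25.2 kcal/mol at ωB97M-V/def2-TZVP//B3LYP-D3(BJ)/def2-SVP in the gas phase, in free energy (harmonic, 1 M), above the separated molecules. Low modes after Grimme give a barrier of 25.9 kcal/mol at ωB97M-V/def2-TZVP//B3LYP-D3(BJ)/def2-SVP in the gas phase, in free energy (low modes after Grimme, 1 M), above the separated molecules.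

Where does the step lead once the ring has closed? The step has a -45.3 kcal/mol reaction energy at ωB97M-V/def2-TZVP//B3LYP-D3(BJ)/def2-SVP in the gas phase, in electronic energy, between the minima at the two ends of the path. It also has a -43.1 kcal/mol reaction energy at B3LYP-D3(BJ)/def2-SVP in the gas phase, in electronic energy, between the minima at the two ends of the path.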